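On the ring of `C[Si](C)(C)C[C:7]1=[CH:5][CH2:8][N:4]=[N:2][C@@H:6]1C>>C[Si](C)(C)C/[C:7](=[CH:6]\C)[CH:5]=[CH2:8].[N:2]#[N:4]`, C6 carries a methyl group and one hydrogen, and its neighbour C7 carries a trimethylsilylmethyl group. C5 carries one hydrogen, and C8 is a plain methylene. The silicon hangs off C7 through a methylene carbon, and none of its bonds changes in this step.

Walk around the ring and you count six atoms: C6, N2, N4, C8, C5 and C7. Two of them are nitrogens joined to each other by a double bond. Each nitrogen has one carbon neighbour, C6 on N2 and C8 on N4. The one carbon-carbon double bond of the ring is drawn between C7 and C5, so both carbons that hold a nitrogen stand right next to that double bond.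

Now compare the two sides of the arrow. C6-N2 breaks. C8-N4 breaks. The two nitrogens leave as `[N:2]#[N:4]`, and N4-N2 rises to a triple bond. Four carbons remain, joined in the open chain C6, C7, C5, C8. C6-C7 rises to a double bond, C5-C8 rises to a double bond, and C7-C5 drops to a single bond. One molecule goes in and two come out, and the carbon piece is the diene `[CH2:8]=[CH:5]/[C:7](=[CH:6]/C)C[Si](C)(C)C`. The methyl group now sits on the C6 end of the diene, C8 is the bare methylene end, and the trimethylsilylmethyl group stays on C7, an inner carbon of the diene. C6 is a stereocentre in the drawn reactant and a double-bond carbon in the diene.

How high is the barrier to this loss of nitrogen?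

No structure was relaxed in a solvent: each number there rests on single points at the gas-phase geometries and is set against the gas phase; energies are electronic, at B3LYP-D3(BJ)/def2-SVP, the barrier counted from the minimum at the reactant end of the path; 0.5 kcal/mol or less counts as about the same. For this ring opening the calculation gives a barrier of 8.5 kcal/mol in the gas phase. Acetonitrile raises the barrier by 1.8 kcal/mol in the conductor-like model and raises it by 2.2 kcal/mol in SMD. Toluene raises the barrier by 1.0 kcal/mol in the conductor-like model and raises it by 1.1 kcal/mol in SMD. Acetonitrile leaves the barrier 0.8 kcal/mol above where toluene leaves it, both in the conductor-like model. The charges are IAO charges. The labelled atoms as drawn are the ring atoms C6, N2, N4, C8, C5 and C7, where C6-N2 and C8-N4 break, N4-N2 rises to a triple bond, C6-C7 and C5-C8 rise to double bonds, and C7-C5 drops to a single bond. The labelled atoms bear about as much charge, whatever its sign, at the transition state as at the reactant end of the path. Take 100 steps computed alike whose labelled atoms bear about as much charge, signs aside, at the transition state: acetonitrile in the conductor-like model lowers the barrier in 51 of them, leaves it about the same in 33 and raises it in 16; this step is among the 16 with the higher barrier; in SMD acetonitrile raises this step's barrier.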